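Notes to self on a fork. Both paths start from the same two molecules, the sulfine `CCC/[C:3](C)=[S+:5]/[O-:2]` and the terminal alkyne `FC(F)C[C:1]#[CH:6]`, and they differ only in which alkyne carbon goes to which end of the sulfine. Start with the sulfine: C3 carries a methyl group and a propyl group and is double-bonded to S5, and S5 carries O2. S5 has the formal positive charge and O2 the formal negative one. So C3 and O2 are the two ends of a three-atom chain. Now the alkyne: C1 carries the difluoroethyl chain, C6 carries only a hydrogen, and the two ends of the triple bond are different. Two pairings are open.

Pairing one joins C3 to C6 and O2 to C1, drawn as `CCC/[C:3](C)=[S+:5]/[O-:2].FC(F)C[C:1]#[CH:6]>>CCC[C@:3]1(C)[S:5][O:2][C:1](CC(F)F)=[CH:6]1`. Here the substituted alkyne carbon, C1, ends up on oxygen, and this is the substituted carbon at oxygen path. The substituted carbon at oxygen path: this sulfine has two forms, and this step starts from the one with the larger group on carbon across from the oxygen; its barrier and reaction energy count from that form alone.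

Pairing two joins C3 to C1 and O2 to C6, drawn as `CCC/[C:3](C)=[S+:5]/[O-:2].FC(F)C[C:1]#[CH:6]>>CCC[C@:3]1(C)[S:5][O:2][CH:6]=[C:1]1CC(F)F`. Here C1 ends up on C3, and this is the substituted carbon at carbon path. The substituted carbon at carbon path: this sulfine has two forms, and this step starts from the one with the larger group on carbon across from the oxygen; its barrier and reaction energy count from that form alone.

Two bonds form on each path, and each drawn product is a five-membered ring of C3, S5, O2, C1 and C6. C3-S5 drops to a single bond on both paths, and the alkyne triple bond becomes the ring double bond. C3 ends up with four different neighbours: methyl, propyl, S5 and a ring carbon. The rings differ in where the difluoroethyl chain sits: in the product of pairing one its carbon C1 is bonded to O2, and in the product of pairing two it is bonded to C3.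

By bond order is meant the Wiberg bond order in the IAO basis, at B3LYP-D3(BJ)/def2-SVP. So the questions are these. How far have the new bonds come at each transition state? How high is each barrier? Which pairing has the lower one, and by how much? Do the two products differ in energy?

Take the substituted carbon at oxygen path. At its transition state the reacting atoms form a ring of five atoms. The optimised structure has lengths of 2.13 Å for C3-C6 and 2.28 Å for O2-C1 at the transition state of the substituted carbon at oxygen path. In bond order, C3-C6 has covered 38% of the way to its product bond order, and O2-C1 has covered 24% of the way to its product bond order.

Then the substituted carbon at carbon path, again with a ring of five reacting atoms at the transition state. Its saddle point shows lengths of 2.31 Å for C3-C1 and 2.04 Å for O2-C6 at the transition state of the substituted carbon at carbon path. C3-C1 has covered 31% of the way to its product bond order, and O2-C6 has covered 32% of the way to its product bond order. How do these two bonds stand against each other here? At the transition state of the substituted carbon at carbon path, O2-C6 and C3-C1 are about equally far along. As for where the saddle points stand, the transition state is early in both paths.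

Now the heights. Unless something else is named, an energy here is an electronic energy at ωB97M-V/def2-TZVP on geometries from B3LYP-D3(BJ)/def2-SVP in the gas phase and a barrier is counted from the separated molecules. In the calculation, going from the substituted carbon at carbon path to the substituted carbon at oxygen path lowers the barrier in electronic energy above the separated molecules at ωB97M-V/def2-TZVP//B3LYP-D3(BJ)/def2-SVP in the gas phase by 3.9 kcal/mol, from 25.6 kcal/mol to 21.7 kcal/mol. The verdict on the pair: the substituted carbon at oxygen path is favoured over the substituted carbon at carbon path, of the paths computed.

Next, the two rings themselves. The reaction energy in electronic energy between the separate, relaxed molecules of the two sides at ωB97M-V/def2-TZVP//B3LYP-D3(BJ)/def2-SVP in the gas phase on the substituted carbon at carbon path, -47.2 kcal/mol, is higher than that on the substituted carbon at oxygen path, -50.8 kcal/mol.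

One more look at the same pair of barriers, this time from the geometry calculation. The barrier in electronic energy above the separated molecules at B3LYP-D3(BJ)/def2-SVP in the gas phase on the substituted carbon at carbon path, 15.8 kcal/mol, is higher than that on the substituted carbon at oxygen path, 11.3 kcal/mol.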